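Let us put the epoxide on the board, `CC(C)[C@H:5]1[O:9][C@H:3]1C`, and read what is drawn. The ring has three atoms: C5, O9 and C3. C5 carries an isopropyl group and the hydrogen H5. C3 carries a methyl group and a hydrogen of its own. O9 bridges the two carbons.

On the right side of the arrow we have `CC(C)[C-:5]=[O+:9][CH2:3]C`. C5-C3 breaks, so the ring is gone. C5-H5 breaks and C3-H5 forms, so H5 has moved from one ring carbon to its neighbour. C5 is left with the isopropyl group and O9 only, drawn with a negative formal charge beside a positive O9, and the bond between them is drawn double. C3 is now a saturated carbon with a methyl group and two hydrogens, still bound to O9. The reacting atoms C5, H5 and C3 make a ring of three atoms at the saddle point.

What would one expect from the drawings alone? The forecaster reasoned that opening a carbon-carbon bond while shifting a hydrogen toward a poorly supported centre should be very costly. It reasoned that ring opening would give something back, but it still expected a high barrier. The forecaster judged that the product should lie high above the reactant, so the transition state should look like the product and come late. The forecaster pictured the ring bond stretching first, and it thought that H5 would leave C5 only then. It reasoned that the hydrogen would have to swing over, so the old bond to C5 should change before the new bond to C3. The forecaster concluded that opening followed by migration would give the path two stages through one saddle.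

Now we walk the path. We note two conventions: what follows is electronic energy at B3LYP-D3(BJ)/def2-SVP in the gas phase wherever nothing else is named, with each barrier counted from the minimum at the reactant end of the path, and the bond orders are of Wiberg's kind, in the IAO basis.

We start near the reactant end and look at where H5 sits and how long the ring bond is. The calculation gives that at 7% of the stretch of the path in which the bonds change the electronic energy at B3LYP-D3(BJ)/def2-SVP in the gas phase is 50.9 kcal/mol above the minimum at the reactant end of the path, with C3-H5 at 1.83 Å (bond order 0.03), C5-H5 at 1.11 Å (0.88), C5-C3 at 1.77 Å (0.84).

Where is the top? The calculation finds that the transition state comes at 44% of the stretch of the path in which the bonds change. On its position: the blind forecast that the transition state would be late does not hold: judged by how far the bond changes have come, the transition state is central.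

How high is it? For the climb the calculation gives a barrier of 79.5 kcal/mol in electronic energy above the minimum at the reactant end of the path at B3LYP-D3(BJ)/def2-SVP in the gas phase. A second functional on the same geometry gives a barrier of 77.8 kcal/mol in electronic energy above the minimum at the reactant end of the path at ωB97M-V/def2-TZVP//B3LYP-D3(BJ)/def2-SVP in the gas phase. On the height: the blind forecast of 68.0 kcal/mol for the barrier in electronic energy above the minimum at the reactant end of the path at B3LYP-D3(BJ)/def2-SVP in the gas phase came out 11.5 kcal/mol too low.

Next we ask about the two bonds to H5 at the saddle point. The calculation shows that C5-H5 and C3-H5 are about equally far along at the transition state. On the sequence: the blind forecast that C5-H5 would change before C3-H5 along the path stays open: the calculation does not settle it.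

Then we go to the product end and look at the same three distances again, with H5 now on the other carbon. The calculation gives that at 98% of the stretch of the path in which the bonds change the electronic energy at B3LYP-D3(BJ)/def2-SVP in the gas phase is 72.9 kcal/mol above the minimum at the reactant end of the path, with C3-H5 at 1.11 Å (bond order 0.90), C5-H5 at 2.06 Å (0.03), C5-C3 at 2.14 Å (0.12).

What remains is the shape of the whole path. On that: the blind forecast that the path would run in two stages does not hold: the path runs in one stage.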